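Can you walk me through what happens in this step, `O=C(C(F)(F)F)[C:7]#[N+:3][S-:5].C[N:9]=[CH2:1]>>C[N:9]1[S:5][N:3]=[C:7](C(=O)C(F)(F)F)[CH2:1]1`?

Let us read the drawing together, atom by atom. In the left-hand molecule, C7 is joined by a triple bond to N3, which carries a formal positive charge, and N3 is joined to S5, which carries a formal negative charge. The other neighbour of C7 is a carbonyl carbon, and that carbonyl carbon bears a trifluoromethyl group. In the second molecule, C1 is a plain methylene end, doubly bonded to N9, and N9 carries a methyl group. Partner A is `O=C([C:7]#[N+:3][S-:5])C(F)(F)F`, which bears N3, S5 and C7, and partner B is `[CH2:1]=[N:9]C`, which bears C1 and N9.

The step drawn here, read from left to right, is a 1,3-dipolar cycloaddition of a nitrile sulfide to an imine. This way round is one of two ways in which these two partners could add; calculation alone does not settle which way such partners take in an experiment.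

Now compare the two sides of the drawing. Two bonds form, C7-C1 and S5-N9, and the drawing shows none breaking. C7-N3 is triple on the left and double on the right, while C1-N9 is double on the left and single on the right. The product is drawn with a five-membered ring. That leaves several open questions for us. How long are the new bonds at the saddle point, and how far has each come? Does charge pass between the partners? What does the climb cost, and where does the step end?

Take the geometry to begin with. The saddle point, which has a single imaginary frequency of 354i cm-1, shows lengths of 2.08 Å for C7-C1 and 2.75 Å for S5-N9 at the transition state. The ring of the product has C7-C1 at 1.53 Å at the product end of the path and S5-N9 at 1.75 Å.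

Lengths are one measure, and bond orders are another. Here, by bond order is meant the Wiberg bond order in the IAO basis, by charge the IAO charge, at B3LYP-D3(BJ)/def2-SVP. In the calculation, the bond order of C7-C1 at the transition state, 0.35, is larger than that of S5-N9, 0.23. The two drawn multiple bonds stand at C7-N3 with a bond order of 1.99 at the transition state and C1-N9 with a bond order of 1.65. As for progress, C7-C1 stands at 36% of its change in bond order, and S5-N9 stands at 24% of its change in bond order.

Where does that put the saddle point between the two ends of the path? This is an early transition state, and the path has a single stage.

Has charge moved across by then? The calculation places a net charge of 0.00 e on partner A at the transition state and a net charge of 0.00 e on partner B at the transition state. And what about the frontier orbitals of the two partners? Here, the gap from the HOMO of partner A to the LUMO of partner B at B3LYP-D3(BJ)/def2-SVP, 6.9 eV, is larger than the gap from the HOMO of partner B to the LUMO of partner A at B3LYP-D3(BJ)/def2-SVP, 3.3 eV.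

Now we can turn to the energies. For these, the setting, unless another is named: electronic energy, ωB97M-V/def2-TZVP//B3LYP-D3(BJ)/def2-SVP, the gas phase, with a barrier measured from the separated molecules. How high is the climb? The calculation gives a barrier of 11.0 kcal/mol at ωB97M-V/def2-TZVP//B3LYP-D3(BJ)/def2-SVP in the gas phase, in electronic energy, above the separated molecules.

What does it cost to bend each partner into shape, and what comes back from their contact? The 16.7 kcal/mol of electronic energy to distort partner A, the 5.7 kcal/mol of electronic energy to distort partner B and the electronic interaction energy of -16.2 kcal/mol between them add up to the barrier of 6.2 kcal/mol in electronic energy above the separated molecules at B3LYP-D3(BJ)/def2-SVP in the gas phase.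

Where does the step end, then, once the ring is closed? It ends with a -48.0 kcal/mol reaction energy at ωB97M-V/def2-TZVP//B3LYP-D3(BJ)/def2-SVP in the gas phase, in electronic energy, between the separate, relaxed molecules of the two sides.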